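`COC(=O)C[C:8]1=[CH:4][CH:2]=[CH:6][C@:5]1(C)[CH:1]=O`

One bond to make and one to break, C1-C8 and C1-C5: keep those two in view as you read `COC(=O)C[C:8]1=[CH:4][CH:2]=[CH:6][C@:5]1(C)[CH:1]=O>>COC(=O)C[C@@:8]1([CH:1]=O)[CH:4]=[CH:2][CH:6]=[C:5]1C`. As drawn, from left to right, this step is a [1,5]-sigmatropic shift of an acyl group around a cyclopentadiene ring.

Start with the left side. What is the reactant? Read round its five-membered carbon ring and you pass C8, C4, C2, C6 and C5, then arrive back at C8. Two double bonds stand in this ring, C8-C4 and C2-C6, with C4-C2 as a single bond between them. C5-C6 is a single bond as well.

Which ring atom is the odd one? It is C5, the one ring carbon with four single bonds. It bears a methyl group and a formyl group, and it is a stereocentre as drawn. C1 is the carbon of that formyl group, carrying its hydrogen and its oxygen.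

What sits on the other ring atoms? C8, the neighbour of C5, bears a methylene group that leads to a methyl ester, and it has no hydrogen. C4, C2 and C6 bear one hydrogen each.

Now read across the arrow. C1-C5 breaks and C1-C8 forms, and you can see that C1 is bonded to a neighbouring ring atom on the right. Can the double bonds stay where they were? Look at the ring. C8-C4 drops to a single bond, and C2-C6 drops to a single bond. C4-C2 rises to a double bond, and C5-C6 rises to a double bond. In the product, C8 is the ring carbon with four single bonds and the new stereocentre, bearing the formyl group beside its methylene group, and C5 bears the methyl group alone.

B3LYP-D3(BJ)/def2-SVP, gas phase, for energies, geometries and harmonic frequencies alike; in this class one molecule passes through the saddle point, and both barriers count from the reactant at its lowest located minimum. Added here is the change in zero-point energy, the energy that a molecule's vibrations keep even at absolute zero. 14.5 kcal/mol in electronic energy, 13.2 kcal/mol with zero-point energy: a correction of -1.3 kcal/mol. 145 reactions counted for the class: a median correction of -1.0 kcal/mol, four in five between -1.5 kcal/mol and -0.8 kcal/mol. Taking 1.0 kcal/mol off the electronic barrier of each of these reactions gave the one with zero-point energy to within 0.5 kcal/mol in at least four cases in five: the margin to keep. Here: 14.5 kcal/mol less 1.0 kcal/mol leaves 13.5 kcal/mol, against 13.2 kcal/mol computed: 0.3 kcal/mol apart, inside the margin.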